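A carboxylic acid group sits on one end of a two-carbon chain and a hydroperoxy group on the other, as drawn in `O=[C:4](O)[CH2:5][CH2:7][O:8]O>>[CH2:7]=[CH2:5].O=[C:4](O)[O:8]O`. In this step, as in every member of its class, a carbon-oxygen bond forms, a carbon-carbon bond breaks, a carbon-oxygen bond breaks and a carbon-carbon single bond becomes a double bond; the members are steps that start from one molecule, all from two public data sets and recomputed here. In the steps of one class the same bonds change and the same ones share an atom; the members have at most 10 non-hydrogen atoms. The reactant, `O=[C:4](O)[CH2:5][CH2:7][O:8]O`, is a propanoic acid with a hydroperoxy group on its end carbon. C4 is the carboxyl carbon: it carries the carbonyl oxygen and the hydroxyl group, and its one carbon neighbour is C5. C5 and C7 are both methylene carbons, each with two hydrogens, joined to each other in the chain. C7 bears O8, the inner oxygen of the hydroperoxy group, and O8 carries the outer oxygen with its hydrogen. C4 and O8 are two chain carbons apart as drawn. In the step C4-O8 forms, C5-C4 breaks, C7-O8 breaks and C7-C5 rises to a double bond. At the saddle point C4, C5, C7 and O8 form a ring of four atoms. Two molecules come out. One is ethene, `[CH2:7]=[CH2:5]`, new in its double bond between C5 and C7. The other, `O=[C:4](O)[O:8]O`, is new in its C4-O8 bond: C4 now bears three oxygens, and O8 links it to the outer oxygen. Geometries from B3LYP-D3(BJ)/def2-SVP; on them electronic energies in the gas phase, barriers from the minimum at the reactant end of the path. Between B3LYP-D3(BJ)/def2-SVP and ωB97M-V/def2-TZVP this step's barrier moves by +1.1 kcal/mol: from 70.4 kcal/mol to 71.5 kcal/mol. That move has a median of +3.6 kcal/mol in its class (343 steps computed alike) and runs from +0.9 kcal/mol to +6.6 kcal/mol in eight of ten: this step lies inside that span. For a next step of this class computed alike, add the class's median to its barrier at B3LYP-D3(BJ)/def2-SVP and allow 3.0 kcal/mol either way for the barrier at ωB97M-V/def2-TZVP: of the steps counted, eight of ten or more bear that out. On this step itself the barrier at B3LYP-D3(BJ)/def2-SVP lies 1.1 kcal/mol from the one at ωB97M-V/def2-TZVP; the median added brings it to 74.0 kcal/mol, 2.5 kcal/mol away: within the allowance; on this step the median added makes the miss larger, not smaller. This step is one of the 343 steps counted.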